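When `[O:5]=[C:10]1[CH:1]=[C:3](c2ccccc2)[O:2][C:8]1=[O:9]` loses carbon monoxide to give `O=C=CC(=O)c1ccccc1`, which bonds go, and how high is the climb?

Let us take it slowly, and begin with what the forecaster could see, and what not. The forecaster saw the structures, the bonds that change, the level and the medium. It saw no number of the calculation.

So read the drawing as it did. There is a five-membered ring of O2, C3, C1, C10 and C8. C3 carries the phenyl group and a double bond to C1. C10 and C8 sit side by side, each with a carbonyl oxygen: O5 on C10 and O9 on C8. C8 is also joined to the ring oxygen O2. Two bonds must break, O2-C8 and C8-C10, and C8 leaves with O9 as carbon monoxide. The four remaining ring atoms open into a chain: O2-C3 rises to a double bond, C1-C3 drops to a single bond, and C10-C1 rises to a double bond. O5 and C10 end up in the ketene group, and the phenyl group now stands on a carbonyl carbon.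

From these structures the forecaster reasoned that C8-C10 would be the weakest bond of the ring. It reasoned that both carbons of that bond would be electron-poor. The forecaster thought that O2-C8 would keep ester-like partial double-bond character. The forecaster expected C8-C10 to stretch the more of the two at the transition state and O2-C8 to lag behind. The forecaster reasoned from the thermal loss of carbon monoxide from such cyclic diones, and it inferred its barrier from that. The forecaster assumed a mildly endothermic step, and it concluded that the transition state would be central, midway between reactant and product.

Now let us go through the calculation, one item at a time. A word on the energies: barriers are counted from the reactant at its lowest located minimum; unless something else is named they are given in enthalpy, in the gas phase, at B3LYP-D3(BJ)/def2-SVP. The calculation gives a barrier of 26.5 kcal/mol in enthalpy above the reactant at its lowest located minimum at B3LYP-D3(BJ)/def2-SVP in the gas phase. The blind forecast of 30.0 kcal/mol for the barrier in enthalpy above the reactant at its lowest located minimum at B3LYP-D3(BJ)/def2-SVP in the gas phase was 3.5 kcal/mol too high. For the whole step the calculation has a 19.8 kcal/mol reaction energy in enthalpy between the separate, relaxed molecules of the two sides at B3LYP-D3(BJ)/def2-SVP in the gas phase.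

Next come the two ring bonds that break. The path starts with O2-C8 at 1.39 Å at the reactant end of the path, and the saddle point has O2-C8 at 2.07 Å at the transition state. The forecast of 1.55 Å for O2-C8 was 0.52 Å too short. The neighbouring bond starts with C8-C10 at 1.56 Å at the reactant end of the path, and the saddle point has C8-C10 at 2.08 Å at the transition state. The forecast of 2.05 Å for C8-C10 was 0.03 Å too short, which counts as a hit.

How far have the bonds changed at that point? By bond order is meant the Wiberg bond order in the IAO basis, by charge the IAO charge. The optimised saddle point has O2-C8 with a bond order of 0.25 at the transition state and C8-C10 with a bond order of 0.35. What of the bonds that change their order in the same step? In the chain we find O2-C3 with a bond order of 1.55, C10-C1 with a bond order of 1.45 and C1-C3 with a bond order of 1.20. The departing fragment has C8-O9 with a bond order of 2.39, and the ketene end has O5-C10 with a bond order of 1.95.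

Now the look of the transition state. The path has a single stage. O2-C8 stands at 75% of its change in bond order at the transition state, and C8-C10 stands at 60% of its change in bond order. The forecast that C8-C10 would stretch the more and O2-C8 would lag behind does not hold: it is O2-C8 that leads. The two breaking bonds have made 67% of their change in bond order on average. The blind forecast that the transition state would be central does not hold: the transition state is late. With the geometries unchanged, a better level, ωB97M-V/def2-TZVP, gives this step a reaction energy of +11.8 kcal/mol in enthalpy.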